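`C=C[C:6]#[N+:9][O-:4].O=C1CCC[CH:7]=[C:8]1F`

At the transition state the reacting atoms form a ring of five atoms: C6, N9, O4, C8 and C7. Three of them come from the nitrile oxide `C=C[C:6]#[N+:9][O-:4]`. In this molecule a triple bond joins C6 to N9 and a single bond joins N9 to O4; N9 carries a formal positive charge and O4 a formal negative charge. The one group on C6 is a vinyl group, and its carbon-carbon double bond is drawn unchanged on both sides of the reaction. The other two atoms come from `O=C1CCC[CH:7]=[C:8]1F`, a cyclohexenone with a fluorine on its double bond. The ring of this molecule has six members. C8 bears the fluorine and is bonded to the carbonyl carbon. C7 bears one hydrogen and a methylene group, the start of a chain of three methylene groups that runs round the ring to the carbonyl carbon.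

Two new bonds form: C6-C7 joins the vinyl-bearing carbon to the hydrogen-bearing ring carbon, and O4-C8 joins the oxygen to the fluorine-bearing ring carbon. In the same step C7-C8 drops to a single bond and C6-N9 drops to a double bond.

The product `C=C[C:6]1=[N:9][O:4][C@@:8]2(F)C(=O)CCC[C@@H:7]12` is a fused bicycle: a five-membered ring holding one nitrogen and one oxygen shares an edge with the six-membered carbocycle. The shared edge joins C7 and C8, and both are stereocentres as drawn. The fluorine ends up on C8, a ring-fusion carbon that also carries O4 and stands next to the intact ketone. C7 keeps its hydrogen and is bonded to C6. The vinyl group stays on C6, which is now doubly bonded to N9.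

A card of this reaction's class is counted over 51 reactions that we have computed ourselves, each with a path that joins its two ends; each is, as drawn, a 1,3-dipolar cycloaddition of a nitrile oxide to an alkene; all of them pair a nitrile oxide with a cyclic enone, and vary in the group on the nitrile oxide's carbon and in the group on the double-bond carbon beside the carbonyl carbon of the cyclohexenone. The level is ωB97M-V/def2-TZVP//B3LYP-D3(BJ)/def2-SVP in the gas phase, the energies are electronic, and a barrier counts from the separated molecules. The card's barriers have a median of 12.2 kcal/mol; eight of ten lie between 8.6 kcal/mol and 14.5 kcal/mol. With each member left out in turn, the median of the others misses its barrier by 2.0 kcal/mol on the mean and comes within two kcal/mol for 57% of them. This reaction's own estimate, made without it, is 12.1 kcal/mol. The calculation gives a barrier of 13.9 kcal/mol. Against the card's middle eight tenths this barrier lies inside the span. The estimate is 1.8 kcal/mol too low; this miss is about as large as the card's mean error, 2.0 kcal/mol. At the saddle point, for C6-C7 eight of ten of the card's reactions have 2.12 Å to 2.28 Å, the card estimates 2.21 Å, and the calculation gives 2.14 Å; for O4-C8 eight of ten of the card's reactions have 2.20 Å to 2.56 Å, the card estimates 2.31 Å, and the calculation gives 2.41 Å. The saddle point is early, judged by how far the bond changes have come.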